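Which bonds are made and broken in `C=CC[N+:7](=[CH2:3])[O-:4].CC[C:9]#[C:1]C>>C=CC[N:7]1[CH2:3][C:1](C)=[C:9](CC)[O:4]1`, and what can this step teach me about a further step of its class?

The bonds to make are C3-C1 and O4-C9, both new on the product side. As drawn, from left to right, this step is a 1,3-dipolar cycloaddition of a nitrone to an alkyne.

On the left stand two molecules. The nitrone has a chain of three atoms, C3, N7 and O4. C3 is a methylene end, doubly bonded to N7, and N7 carries a formal positive charge and an allyl group, while O4 carries a formal negative charge. The alkyne has its triple bond between C1, which bears a methyl group, and C9, which bears an ethyl group. On the right stands one neutral molecule, built on a five-membered ring of N7, C3, C1, C9 and O4. As for breaking, the drawing loses no bond altogether: C3-N7 drops to a single bond, and C1-C9, triple on the left, is the ring's double bond on the right. The two ends of the alkyne carry different groups, and the drawing gives one orientation: the methyl-bearing C1 bonds to C3, and the ethyl-bearing C9 bonds to O4.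

Reaction energies are differences between the separate, relaxed molecules of the two sides; both levels are run on one set of geometries, from B3LYP-D3(BJ)/def2-SVP; the comparison is of electronic energies in the gas phase. For this step the calculation gives a reaction energy of -49.9 kcal/mol at B3LYP-D3(BJ)/def2-SVP and of -42.2 kcal/mol at B3LYP-D3(BJ)/def2-TZVP: the reaction energy shifts by +7.7 kcal/mol. For this class (416 counted steps), the median shift is +7.6 kcal/mol and eight of ten fall between +6.4 kcal/mol and +8.9 kcal/mol; this step is among those counted and lies inside that span. Given a further step of the class, add 7.6 kcal/mol to its reaction energy at B3LYP-D3(BJ)/def2-SVP to estimate the one at B3LYP-D3(BJ)/def2-TZVP; the margin is 1.3 kcal/mol, that span's farthest reach from its median; such a margin covers the move from one level to the other and says nothing of the error left at the second. For this step the rule yields -49.9 kcal/mol plus 7.6 kcal/mol, that is -42.3 kcal/mol; at B3LYP-D3(BJ)/def2-TZVP the calculation gives -42.2 kcal/mol, 0.1 kcal/mol away, inside the margin.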